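`CC(=O)[N-:3][N+:8](C)=[CH2:2].CO[C:5](C)=[CH2:6]`

Look at the two molecules as drawn, before you think about any energy. In the first, C2 is a methylene end joined to N8. N8 carries a methyl group and the formal positive charge, and right next to it stands N3, with the formal negative charge and an acetyl group. In the second molecule, C5 carries a methoxy group and a methyl group, and C6, at the other end of the double bond, is a plain methylene end. Here is the step: `CC(=O)[N-:3][N+:8](C)=[CH2:2].CO[C:5](C)=[CH2:6]>>CO[C@:5]1(C)[CH2:2][N:8](C)[N:3](C(C)=O)[CH2:6]1`.

The step drawn here, read from left to right, is a 1,3-dipolar cycloaddition of an azomethine imine to an alkene.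

Which bonds have to change? Follow the labels across the arrow. C2-C5 forms, and N3-C6 forms. C2-N8 drops to a single bond, and C5-C6 drops to a single bond. What do you get on the right? A five-membered ring with two neighbouring nitrogens. The acetyl group stays on N3, the methyl group stays on N8, and C5 keeps its methoxy and methyl groups.

The transition state of this step has the exo shape, and it was optimised, with the minima on both sides, at B3LYP-D3(BJ)/def2-SVP. Every other level you meet below is a single point on those geometries. So what is open? How high is the barrier? How far does that number differ from one level to another? And what of the reaction energy?

The level is B3LYP-D3(BJ)/def2-SVP in the gas phase and the energies are given in electronic energy, unless something else is named; a barrier is counted from the separated molecules. For the geometry's own level, the calculation arrives at a barrier in electronic energy above the separated molecules at B3LYP-D3(BJ)/def2-SVP in the gas phase that comes to 15.1 kcal/mol. Now take the single points, one by one. The first of them yields a barrier in electronic energy above the separated molecules at PBE0-D3(BJ)/def2-TZVP//B3LYP-D3(BJ)/def2-SVP in the gas phase that comes to 18.3 kcal/mol. Turn to the next functional, on the smaller basis set, and you have a barrier in electronic energy above the separated molecules at ωB97X-D/def2-SVP//B3LYP-D3(BJ)/def2-SVP in the gas phase that comes to 18.0 kcal/mol. Keep that functional, change the basis set, and you find a barrier in electronic energy above the separated molecules at ωB97X-D/def2-TZVP//B3LYP-D3(BJ)/def2-SVP in the gas phase that comes to 22.2 kcal/mol.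

What about the two ends of the reaction? Start with a -40.8 kcal/mol reaction energy in electronic energy between the separate, relaxed molecules of the two sides at B3LYP-D3(BJ)/def2-SVP in the gas phase. Next stands a -42.1 kcal/mol reaction energy in electronic energy between the separate, relaxed molecules of the two sides at PBE0-D3(BJ)/def2-TZVP//B3LYP-D3(BJ)/def2-SVP in the gas phase. The following single point brings a -49.2 kcal/mol reaction energy in electronic energy between the separate, relaxed molecules of the two sides at ωB97X-D/def2-SVP//B3LYP-D3(BJ)/def2-SVP in the gas phase. The remaining one brings a -41.3 kcal/mol reaction energy in electronic energy between the separate, relaxed molecules of the two sides at ωB97X-D/def2-TZVP//B3LYP-D3(BJ)/def2-SVP in the gas phase.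

Back to the barrier, then: how far does each single point stand from the geometry's own level? Going from B3LYP-D3(BJ)/def2-SVP to PBE0-D3(BJ)/def2-TZVP//B3LYP-D3(BJ)/def2-SVP, in electronic energy in the gas phase, raises the barrier, counted from the separated molecules, by 3.2 kcal/mol. In the same order, going from B3LYP-D3(BJ)/def2-SVP to ωB97X-D/def2-SVP//B3LYP-D3(BJ)/def2-SVP, in electronic energy in the gas phase, raises the barrier, counted from the separated molecules, by 2.9 kcal/mol. Finally, going from B3LYP-D3(BJ)/def2-SVP to ωB97X-D/def2-TZVP//B3LYP-D3(BJ)/def2-SVP, in electronic energy in the gas phase, raises the barrier, counted from the separated molecules, by 7.1 kcal/mol. Endo and exo go by the alkene's methyl group here, and not by its ether group.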